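How high is the barrier of the step `COc1ccc(/[CH:7]=[CH:4]\[CH2:5][O:3][CH:1]=[CH2:2])cc1>>COc1ccc([C@@H:7]([CH2:2][CH:1]=[O:3])[CH:4]=[CH2:5])cc1`, and how does that figure vary with the way it is counted? C7 carries a benzene ring with a methoxy group para to the attachment point, and C7 is doubly bonded to C4. The ring and C5 stand cis across that double bond. C5 is a methylene group bonded to O3, and O3 carries a vinyl group whose terminal methylene carbon is C2. The C2-C7 bond forms and the O3-C5 bond breaks. As drawn, from left to right, this step is a Claisen-type [3,3]-sigmatropic rearrangement of an allyl vinyl or allyl aryl ether, sulfide or amine. At the transition state the reacting atoms form a ring of six atoms with a boat shape.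

The forecaster reasoned that the new carbonyl and the new carbon-carbon sigma bond should make the reaction energy clearly negative. It reasoned that the lost conjugation between the alkene and the ring should offset part of that gain. The forecaster assumed that the boat would suffer eclipsing between the two fragments. It reasoned that the cis aryl group on C7 would be forced pseudoaxial in a chair. It expected the boat to lose less than usual on that account. It expected the aryl ring to stabilise partial radical or ionic character at C7. The forecaster concluded that these effects should partly balance in the barrier.

For the numbers that follow, unless something else is named, barriers are counted from the reactant at its lowest located minimum and given in electronic energy, in the gas phase, at ωB97M-V/def2-TZVP//B3LYP-D3(BJ)/def2-SVP. The calculation places the saddle point at a 40.4 kcal/mol barrier at ωB97M-V/def2-TZVP//B3LYP-D3(BJ)/def2-SVP in the gas phase, in electronic energy, above the reactant at its lowest located minimum. The blind forecast of 32.0 kcal/mol for the barrier in electronic energy above the reactant at its lowest located minimum at ωB97M-V/def2-TZVP//B3LYP-D3(BJ)/def2-SVP in the gas phase was 8.4 kcal/mol too low.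

The kind of energy is the first thing to vary. With zero-point energy included, the step has a 38.2 kcal/mol barrier at ωB97M-V/def2-TZVP//B3LYP-D3(BJ)/def2-SVP in the gas phase, in electronic energy with zero-point energy, above the reactant at its lowest located minimum. Free energy comes to a 38.8 kcal/mol barrier at ωB97M-V/def2-TZVP//B3LYP-D3(BJ)/def2-SVP in the gas phase, in free energy (harmonic, 1 M), above the reactant at its lowest located minimum. The treatment of low modes after Grimme gives each vibration an entropy between that of a harmonic oscillator and that of a free rotor, the softer the vibration the closer to the rotor, and it keeps zero-point energy and enthalpy harmonic. That treatment yields a 38.6 kcal/mol barrier at ωB97M-V/def2-TZVP//B3LYP-D3(BJ)/def2-SVP in the gas phase, in free energy (low modes after Grimme, 1 M), above the reactant at its lowest located minimum.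

The level of theory comes next. One set of structures, the saddle point and the minima on both sides as optimised at B3LYP-D3(BJ)/def2-SVP, gives a barrier in electronic energy above the reactant at its lowest located minimum in the gas phase of 33.3 kcal/mol at B3LYP-D3(BJ)/def2-SVP, 35.5 kcal/mol at B3LYP/6-31G(d), 31.2 kcal/mol at B3LYP-D3(BJ)/def2-TZVP, 35.6 kcal/mol at PBE0-D3(BJ)/def2-TZVP and 40.4 kcal/mol at ωB97M-V/def2-TZVP.

Solvent models stand last. At B3LYP-D3(BJ)/def2-SVP, in electronic energy, a conductor-like polarizable continuum model of acetonitrile in place of the gas phase lowers the barrier, counted from the reactant at its lowest located minimum, by 1.9 kcal/mol. For the other solvent, at B3LYP-D3(BJ)/def2-SVP, in electronic energy, a conductor-like polarizable continuum model of toluene in place of the gas phase moves the barrier, counted from the reactant at its lowest located minimum, by 1.0 kcal/mol: the two values count as about the same.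

The step ends at a -14.9 kcal/mol reaction energy at ωB97M-V/def2-TZVP//B3LYP-D3(BJ)/def2-SVP in the gas phase, in electronic energy, between the minima at the two ends of the path. The blind forecast of -17.0 kcal/mol for the reaction energy in electronic energy between the reactant and the product, each at its lowest located minimum at ωB97M-V/def2-TZVP//B3LYP-D3(BJ)/def2-SVP in the gas phase was 2.5 kcal/mol too low.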